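We put the reaction on the board: `c1nc(sc1)C(c1ccc(cc1)OC)(C#CC[N:6]1C[C@@H](C(O)=O)CCC1)c1ccc(cc1)OC.C[CH2:4][Br:3]>>COc1ccc(C(C#CC[N@@+:6]2([CH2:4]C)CCC[C@H](C(=O)O)C2)(c2ccc(OC)cc2)c2nccs2)cc1.[Br-:3]`. The forecaster thought that two neutral molecules would give an ion pair here, and that this separation of charge would be poorly rewarded. The forecaster judged that the barrier would suffer for it. The methyl group on C4 should add to the barrier as well. Against that, a trialkyl amine nitrogen should be a good nucleophile, and bromide should be a good leaving group. The forecaster thought that the propargylic arm would withdraw some electron density from N6. The forecaster reasoned that attractive contacts would lower a barrier counted from separated molecules, and it expected the large substrate to offer such contacts to the bromoethane.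

The forecaster expected C4-Br3 to be stretched at the saddle point as ionic character developed. The forecaster expected N6-C4 to stay noticeably longer there than its final length. It reasoned that a good donor like this tertiary nitrogen would not need to come as close as a small amine.

Now we read the board once more and turn to the computed numbers. In the substrate N6 is a ring nitrogen bonded to three carbons, and its arm runs through a carbon-carbon triple bond to a carbon bearing two methoxyphenyl rings and a thiazole ring. In the product N6 carries four carbons and a positive charge, and bromine appears as bromide. N6-C4 forms and C4-Br3 breaks.

What happens here is a halide displacement at carbon by a tertiary amine.

A neural network potential named OrbMol v2 supplied coordinates and energies.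

Barriers start from the separated molecules, as gas-phase electronic energy, save where noted.

How high is the climb for this pair of reactants? The computation yields a barrier of 9.7 kcal/mol. The blind forecast of 17.0 kcal/mol for the barrier lies 7.3 kcal/mol over the calculated value. The barrier rests on one initial conformer.

Next we look at the transition state itself. Bond orders (Wiberg) and charges are those of GFN2-xTB. The three atoms in the reacting line show an angle N6-C4-Br3 of 155° at the saddle. For the two changing bonds we read an N6-C4 bond order of 0.28 at the saddle point beside a C4-Br3 bond order of 0.55. Between the two molecules, the substrate has given up charge at the saddle point, and the bromoethane has taken up charge at the transition state.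

That leaves the lengths on the board. The reactants have C4-Br3 of length 1.97 Å at the reactant end of the path, and the product has N6-C4 of length 1.53 Å at the path's end. The optimised saddle point has N6-C4 of length 2.15 Å at the transition state. The guess of 2.08 Å for N6-C4 is 0.07 Å shorter than the calculated value. On the bond to bromine, the same structure has C4-Br3 measuring 2.54 Å in the transition structure. The forecast of 2.50 Å for C4-Br3 is 0.04 Å shorter than the calculated value. The potential was trained to match ωB97M-V/def2-TZVPD.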